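The question is which bonds change in this step and what its reaction energy comes to. In `O=[C:6]=[CH:9]Br.C1CC1[CH:8]=[O:4]>>O=[C:6]1[C@@H:9](Br)[C@@H:8](C2CC2)[O:4]1`, a bromine atom stands on C9 and a cyclopropyl ring stands on C8, and C6 is the carbon next to C9. As drawn, from left to right, this step is a [2+2] cycloaddition of a ketene with a carbonyl compound to a beta-lactone. The left side holds two molecules. The ketene `O=[C:6]=[CH:9]Br` has a double bond between C9 and C6, and C6 is its central carbon. The aldehyde `C1CC1[CH:8]=[O:4]` has its carbonyl double bond between C8 and O4. The right side holds one molecule, `O=[C:6]1[C@@H:9](Br)[C@@H:8](C2CC2)[O:4]1`, with a four-membered ring. Two bonds are new there: C9-C8 forms between the carbon bearing the bromine and the carbon bearing the cyclopropyl ring, and C6-O4 forms between the ketene's central carbon and the aldehyde's oxygen. C9-C6 drops to a single bond, and C8-O4 drops to a single bond. The bromine and the cyclopropyl ring stand on neighbouring ring atoms, and the drawing fixes the configuration at the two stereocentres C9 and C8. For both reaction energies the reactant side's energy is taken off the product side's: a difference between the separate, relaxed molecules of the two sides; geometries, harmonic frequencies and energies are all computed at B3LYP-D3(BJ)/def2-SVP in the gas phase; in this class two molecules become one; each species counts as an ideal gas at 1 atm, 298.15 K. A correction of +17.8 kcal/mol leads from this step's reaction energy of -33.1 kcal/mol in electronic energy to -15.3 kcal/mol in free energy. Two molecules end as one, so free motion has turned into vibration: the entropy term alone comes to +14.4 kcal/mol; beside the entropy term stands +3.4 kcal/mol of zero-point energy and thermal enthalpy. Taking every class together, over 22,021 computed steps in which two molecules become one, none larger than 28 non-hydrogen atoms, +18.1 kcal/mol is the median correction, and from +16.1 kcal/mol to +19.7 kcal/mol lie four in five; a step of an unknown class can go by this: add 18.1 kcal/mol to its electronic reaction energy, give or take 2.0 kcal/mol. That margin comes from the classes counted, most of them cycloadditions, and does not hold for every class: many steps that join two molecules add only about 15 kcal/mol. For the 383 steps counted in this class alone the correction has a median of +18.2 kcal/mol and spans +17.1 kcal/mol to +19.0 kcal/mol in four cases of five; this step's own correction lies inside that range. For a further step of the class: add 18.2 kcal/mol to its electronic reaction energy to obtain the one in free energy; margin 1.1 kcal/mol, as far as that range reaches from the median; it is the correction's spread that the margin measures: how accurate the reaction energy is at this level is another matter. Here the rule by the count of molecules yields -15.0 kcal/mol and the calculation -15.3 kcal/mol: a gap of 0.3 kcal/mol, inside that rule's margin of 2.0 kcal/mol. The class's rule yields -33.1 kcal/mol plus 18.2 kcal/mol, that is -14.9 kcal/mol, and leaves 0.4 kcal/mol to the computed -15.3 kcal/mol: inside the class's margin of 1.1 kcal/mol; the nearer estimate is the coarser one.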